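`CO[C:7]1=[CH:9][CH:1]=[CH:5][C@@H:4]1[SiH3:8]`

Both molecules are built on a five-membered carbon ring bearing a silyl group. The drawn reaction moves Si8 from C4 to the neighbouring ring carbon C7: `CO[C:7]1=[CH:9][CH:1]=[CH:5][C@@H:4]1[SiH3:8]>>CO[C@@:7]1([SiH3:8])[CH:9]=[CH:1][CH:5]=[CH:4]1`. Si8-C7 forms and Si8-C4 breaks, while C4-C5 and C9-C1 rise to double bonds and C7-C9 and C1-C5 drop to single bonds. One group differs, and it sits directly on C7, the atom that receives the silicon: a methoxy group in `COC1=CC=C[C@@H]1[SiH3]`, a 3,5-difluorophenyl group in `Fc1cc(F)cc(C2=CC=C[C@@H]2[SiH3])c1`.

What should such a group do to the step? The forecaster pictured a partly positive silicon bridging C4 and C7 above a ring with anionic character. It reasoned that the withdrawing aryl group would stabilise that charge. It reasoned that the methoxy group would push against that charge as a pi donor. It expected the 3,5-difluorophenyl member to have the lower barrier and the methoxy member to lie clearly above it.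

Energies are given in electronic energy at ωB97M-V/def2-TZVP//B3LYP-D3(BJ)/def2-SVP in the gas phase, unless something else is named, and a barrier is counted from the reactant at its lowest located minimum. The blind forecast that the 3,5-difluorophenyl member would have the lower barrier holds: the barrier in electronic energy above the reactant at its lowest located minimum at ωB97M-V/def2-TZVP//B3LYP-D3(BJ)/def2-SVP in the gas phase for the 3,5-difluorophenyl member, 14.6 kcal/mol, is lower than that for the methoxy member, 19.3 kcal/mol. As for the size of the gap, the blind forecast of 3.0 kcal/mol for the gap by which the 3,5-difluorophenyl member would lie below the other, both barriers taken in electronic energy above the reactant at its lowest located minimum at ωB97M-V/def2-TZVP//B3LYP-D3(BJ)/def2-SVP in the gas phase, came out 1.7 kcal/mol too small, which counts as a hit. How large is the difference, then? From one member to the other, the barrier in electronic energy above the reactant at its lowest located minimum at ωB97M-V/def2-TZVP//B3LYP-D3(BJ)/def2-SVP in the gas phase of the 3,5-difluorophenyl member lies 4.7 kcal/mol below that of the methoxy member.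

What has to be known next is the saddle point itself. Bond orders are Wiberg bond orders in the IAO basis, at B3LYP-D3(BJ)/def2-SVP. How far has the silicon arrived at the substituted carbon? In the calculation, Si8-C7 stands at 59% of its change in bond order at the transition state of the methoxy member, and Si8-C7 stands at 54% of its change in bond order at the transition state of the 3,5-difluorophenyl member. The optimised structures have Si8-C7 measuring 2.13 Å at the transition state of the methoxy member and Si8-C7 measuring 2.16 Å at the transition state of the 3,5-difluorophenyl member.

What of the bond that breaks, on the neighbouring C4? Si8-C4 at the transition state of the 3,5-difluorophenyl member, 2.19 Å, is shorter than that bond at the transition state of the methoxy member, 2.24 Å, and the share of its change in bond order that Si8-C4 has made at the transition state of the 3,5-difluorophenyl member, 54%, is smaller than that at the transition state of the methoxy member, 61%.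

How do the two bonds compare inside each member? Si8-C4 at the transition state of the methoxy member, 2.24 Å, is longer than Si8-C7, 2.13 Å. For the other member, Si8-C7 at the transition state of the 3,5-difluorophenyl member, 2.16 Å, and Si8-C4, 2.19 Å, are about the same. Where on the path does each saddle point stand? The transition state of the methoxy member is late, and the transition state of the 3,5-difluorophenyl member is central.

Where does the step end? The reaction energy in electronic energy between the separate, relaxed molecules of the two sides at ωB97M-V/def2-TZVP//B3LYP-D3(BJ)/def2-SVP in the gas phase for the methoxy member, 14.1 kcal/mol, is higher than that for the 3,5-difluorophenyl member, 5.4 kcal/mol.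

And the barriers from the method that produced the geometries? The barrier in electronic energy above the reactant at its lowest located minimum at B3LYP-D3(BJ)/def2-SVP in the gas phase for the 3,5-difluorophenyl member, 17.2 kcal/mol, is lower than that for the methoxy member, 20.9 kcal/mol.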